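Two bonds have to be made in `O=[C:4]=[CH:8]F.CC(C)(C)C[CH:7]=[O:9]>>CC(C)(C)C[C@@H:7]1[C@H:8](F)[C:4](=O)[O:9]1`: C8-C7 and C4-O9. Nothing breaks outright. C8-C4 drops to a single bond, and C7-O9 drops to a single bond.

What do the two reactants bring to these bonds? The ketene `O=[C:4]=[CH:8]F` offers C4, which holds one double bond to an unlabelled oxygen and another to C8. C8 bears the fluorine and one hydrogen. The aldehyde `CC(C)(C)C[CH:7]=[O:9]` offers its C7-O9 double bond. C7 bears one hydrogen and a methylene group, and that methylene carries a tert-butyl group. Neither reactant has a formal charge.

How do the new bonds connect the atoms? C8 of the ketene attaches to C7 of the aldehyde, and C4 of the ketene attaches to O9. The path from C7 through C8, C4 and O9 leads back to C7, so a ring closes. The product `CC(C)(C)C[C@H]1OC(=O)[C@H]1F` is a lactone, and its ring has four members: three carbons and one oxygen.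

Where does each group end up? C4 is the carbonyl carbon of the lactone, with single bonds to C8 and O9. C8 carries the fluorine and its hydrogen, and it has single bonds to C4 and C7. C7 carries its hydrogen and the neopentyl group, and it has single bonds to C8 and O9. O9 is the ring oxygen. As drawn, C7 and C8 are the two stereocentres of the product.

Energies are electronic, at B3LYP-D3(BJ)/def2-SVP; the barrier is counted from the complex of the two partners; each number in a solvent rests on single points at the gas-phase geometries and is set against the gas phase; 0.5 kcal/mol or less counts as about the same.

The calculation gives a barrier of 19.5 kcal/mol in the gas phase for the path to the lactone.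

In the conductor-like model acetonitrile lowers the barrier by 1.7 kcal/mol and toluene lowers it by 0.9 kcal/mol. In SMD acetonitrile lowers the barrier by 2.0 kcal/mol and toluene lowers it by 1.0 kcal/mol. The conductor-like model and SMD lie within 0.5 kcal/mol of each other in the barrier, for each solvent.

C4 keeps its double bond to the unlabelled oxygen on both sides of the reaction. Charges are IAO charges.

The labelled atoms are C4, the ketene carbon that carries the unlabelled oxygen; C8, the ketene carbon that bears the fluorine; C7, the aldehyde carbon; and O9, the aldehyde oxygen: C8-C7 and C4-O9 form between them, while C8-C4 and C7-O9 each drop to a single bond. At the transition state the labelled atoms bear 0.16 e less charge, signs aside, than at the reactant end of the path. In every 100 steps computed alike whose labelled atoms bear over 0.10 e less charge, signs aside, at the transition state, acetonitrile in the conductor-like model lowers the barrier in 31, raises it in 32 and leaves it about the same in 37: this step belongs to the 31 with the lower barrier; in SMD acetonitrile lowers this step's barrier.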